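`N#Cc1ccc([C:1]2=[CH:3][CH2:8][N:2]=[N:4][CH2:7]2)cc1`

On the ring of the starting material, C1 carries the one substituent: a benzene ring with a cyano group at the position opposite its link to C1. C3, the alkene partner of C1, has a single hydrogen. C7 and C8 are methylene carbons, and each is bonded to one of the two ring nitrogens, N4 and N2, which carry nothing beyond their ring bonds. The step as drawn is `N#Cc1ccc([C:1]2=[CH:3][CH2:8][N:2]=[N:4][CH2:7]2)cc1>>N#Cc1ccc([C:1]([CH:3]=[CH2:8])=[CH2:7])cc1.[N:2]#[N:4]`. The step drawn here, read from left to right, is a retro-Diels-Alder loss of dinitrogen from a 3,6-dihydropyridazine to a diene.

Walk round the ring of the starting material, `N#Cc1ccc([C:1]2=[CH:3][CH2:8][N:2]=[N:4][CH2:7]2)cc1`, and the atoms come in the order C1, C3, C8, N2, N4, C7, and then back to C1: six ring atoms in all, four carbons and two nitrogens. Two double bonds stand in that ring, one between C1 and C3 and one between N2 and N4, on opposite sides of it.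

Two bonds break: C8-N2 and C7-N4. These are the two links between the nitrogen pair and the carbon framework. With both of them gone, N2 and N4 leave as dinitrogen, `[N:2]#[N:4]`, and N4-N2 rises to a triple bond. The four carbons stay joined in one chain, C7, C1, C3, C8. In that chain C3-C1 drops to a single bond, while C8-C3 rises to a double bond and C1-C7 rises to a double bond. The organic product is the open diene `C=CC(=C)c1ccc(C#N)cc1`. Every change apart from the two breaking bonds is a change of order along a link already present in the starting material, and no new link appears between atoms that were apart.

The aryl group takes no part in the list of changing bonds. It stays on C1, which ends up as an inner carbon of the diene, with the cyano group still at the far side of the benzene ring. The two breaking bonds differ in their surroundings as drawn. C7, in C7-N4, sits directly on the aryl-bearing carbon C1. C8, in C8-N2, sits on C3, which bears a hydrogen, and the aryl-bearing carbon is one atom further off.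

Energies are electronic, at B3LYP-D3(BJ)/def2-SVP in the gas phase, counted from the minimum at the reactant end of the path; how far a bond has come means the share made of its change in Wiberg bond order between the path's two ends. 9.7 kcal/mol is the barrier, -30.2 kcal/mol the reaction energy. The saddle point has C8-N2 at 1.89 Å (bond order 0.55) and C7-N4 at 1.78 Å (bond order 0.62). The 274 steps of its class, computed alike, have a median of 38% for how far the two breaking bonds have come at the saddle point, and eight of ten lie between 35% and 41%; here it is 39% on the mean: this step lies inside that span. Cut in two at their median reaction energy, -31.5 kcal/mol, these steps stand so: the more downhill half has its saddle points at a median of 38%, the other half at 39%: within a point of each other: in this class the two halves do not part; this step is of the less downhill half. Its class beside two others computed alike, in the order of their median reaction energies; each gives that median and the median of how far the bonds have come at the saddle points: this step's own class, 274 steps: -31.5 kcal/mol, 38%; 251 steps of the kind a [2+2] cycloaddition of two ketenes to a 4-alkylidene beta-lactone (the diketene type): -30.8 kcal/mol, 33%; 45 steps of the kind a loss of dihydrogen from a cyclohexa-1,4-diene to an arene: -3.4 kcal/mol, 47%. A next step of this step's class has 3 points to allow for around the class's median: eight of ten or more of its steps keep within that. For steps of this kind the more reliable ωB97M-V/def2-TZVP puts the reaction energy about 5 kcal/mol lower than B3LYP-D3(BJ)/def2-SVP does, which would make it about -35 kcal/mol for this step. At ωB97M-V/def2-TZVP the median reaction energy for this step's class would be about -36 kcal/mol in place of -31.5 kcal/mol.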